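Notes on one saddle point and the several numbers that can be quoted for it. Start with the drawing: `FC(F)(F)O[C:1]1=[CH:6][C@@H:4]2O[C@H:9]1[CH:2]=[CH:7]2>>FC(F)(F)O[c:1]1[cH:6][cH:4]o[cH:9]1.[CH:7]#[CH:2]`. The trifluoromethoxy group is attached through its oxygen to C1, and C1 carries the double bond to C6. C1 is also bonded to the bridgehead C9, and C6 to the other bridgehead, C4. An oxygen bridge links C4 and C9. C2-C7 is the other double bond, with only hydrogens on it; C2 is attached to C9 and C7 to C4.

Now across the arrow. C4-C7 breaks and C9-C2 breaks, and those are the two bonds lost. C2-C7 ends as the triple bond of the departing alkyne. In the remaining ring, C4-C6 rises to a double bond, C1-C9 rises to a double bond and C6-C1 drops to a single bond. The trifluoromethoxy group stays on C1.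

As drawn, from left to right, this step is a retro-Diels-Alder loss of an alkyne from a 7-oxanorbornadiene to a furan.

Open questions for this step: what number do I write down for the barrier? What becomes of it when the method for the energy changes on fixed geometries? What becomes of it when a continuum solvent goes in? And where does the path end?

Conventions for these notes: energies are given in electronic energy at ωB97M-V/def2-TZVP//B3LYP-D3(BJ)/def2-SVP in the gas phase, unless something else is named, and a barrier is counted from the reactant at its lowest located minimum. On that footing, the step has to cross a barrier in electronic energy above the reactant at its lowest located minimum at ωB97M-V/def2-TZVP//B3LYP-D3(BJ)/def2-SVP in the gas phase that comes to 42.9 kcal/mol.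

Next, keep the optimised structures and swap only the method for the energy. The barrier in electronic energy above the reactant at its lowest located minimum in the gas phase, always with the saddle point and the minima on both sides as optimised at B3LYP-D3(BJ)/def2-SVP, comes to 37.7 kcal/mol at B3LYP-D3(BJ)/def2-SVP, 39.8 kcal/mol at M06-2X/6-311+G(d,p), 42.2 kcal/mol at M06-2X/6-31G(d), 43.9 kcal/mol at ωB97X-D/6-311+G(d,p) and 42.9 kcal/mol at ωB97M-V/def2-TZVP.

Now the offsets from the method that produced the geometries, one at a time, for later lookup. One offset: going from B3LYP-D3(BJ)/def2-SVP to M06-2X/6-311+G(d,p)//B3LYP-D3(BJ)/def2-SVP, in electronic energy in the gas phase, raises the barrier, counted from the reactant at its lowest located minimum, by 2.1 kcal/mol. A second offset: going from B3LYP-D3(BJ)/def2-SVP to M06-2X/6-31G(d)//B3LYP-D3(BJ)/def2-SVP, in electronic energy in the gas phase, raises the barrier, counted from the reactant at its lowest located minimum, by 4.5 kcal/mol. The third offset: going from B3LYP-D3(BJ)/def2-SVP to ωB97X-D/6-311+G(d,p)//B3LYP-D3(BJ)/def2-SVP, in electronic energy in the gas phase, raises the barrier, counted from the reactant at its lowest located minimum, by 6.2 kcal/mol.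

Last, the surroundings, with two solvents and two continuum models, so four entries. The first solvent, with its two models, comes next. Going from the gas phase to a conductor-like polarizable continuum model of acetonitrile at B3LYP-D3(BJ)/def2-SVP, in electronic energy, moves the barrier, counted from the reactant at its lowest located minimum, by 0.2 kcal/mol, which counts as about the same. With the other model, going from the gas phase to the SMD (solvation model based on density) continuum model of acetonitrile at B3LYP-D3(BJ)/def2-SVP, in electronic energy, raises the barrier, counted from the reactant at its lowest located minimum, by 1.2 kcal/mol. Then the second solvent. Going from the gas phase to a conductor-like polarizable continuum model of toluene at B3LYP-D3(BJ)/def2-SVP, in electronic energy, moves the barrier, counted from the reactant at its lowest located minimum, by 0.1 kcal/mol, which counts as about the same. With the other model, going from the gas phase to the SMD (solvation model based on density) continuum model of toluene at B3LYP-D3(BJ)/def2-SVP, in electronic energy, raises the barrier, counted from the reactant at its lowest located minimum, by 1.5 kcal/mol.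

That leaves the end of the path, where the furan and the alkyne stand apart. The step has a reaction energy of 14.7 kcal/mol in electronic energy between the minima at the two ends of the path at ωB97M-V/def2-TZVP//B3LYP-D3(BJ)/def2-SVP in the gas phase. The calculation also has a reaction energy of 11.7 kcal/mol in electronic energy between the minima at the two ends of the path at B3LYP-D3(BJ)/def2-SVP in the gas phase.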